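What can be read off the drawing alone, with nothing yet taken on trust? The reactant `O=C1C[CH2:9][C:2](=O)[CH2:8][C:3]1=O` is a six-membered ring that carries three ketone groups. C2 is a carbonyl carbon, and so is C3. The methylene C8 sits between these two carbonyl carbons. The methylene C9 is the other ring neighbour of C2. On its far side C3 is joined to the third carbonyl carbon. The products are `O=[C:2]=[CH2:8]` and `O=C1C[CH2:9][C:3]1=O`. To get there, C8-C3 breaks and C9-C2 breaks, while C9-C3 forms, and C8-C2 rises to a double bond in the fragment that departs. What stays behind is a four-membered ring with two neighbouring ketone groups.

What would one expect from that alone? The forecaster reasoned that the electron pair of C8-C3 could be taken up by the carbonyl group at C2. It reasoned that C3 would be left poor in electrons, and that C9 would then move over to it. So the forecaster expected C8-C3 to change before C9-C2, and it expected a path in two stages over one saddle point. The forecaster judged both products to be costly species with nothing gained in return, so it expected a late transition state. For the same reasons it expected a large barrier.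

Which conventions must be fixed if any number is to be trusted? On energies: unless something else is named, an energy here is an electronic energy at B3LYP-D3(BJ)/def2-SVP in the gas phase, and a barrier is counted from the minimum at the reactant end of the path. On bonds: by bond order is meant the Wiberg bond order in the IAO basis.

Where do the four reacting atoms stand at the start of the stretch? There C8-C3 and C9-C2 are the bonds to watch, and the computed path says that at 2% of the stretch of the path in which the bonds change the electronic energy at B3LYP-D3(BJ)/def2-SVP in the gas phase is 24.0 kcal/mol above the minimum at the reactant end of the path, with C9-C3 at 2.57 Å (bond order 0.01), C8-C3 at 1.65 Å (0.84), C9-C2 at 1.55 Å (0.95).

How high is the top, and where does it lie? The saddle point, in which the reacting atoms form a ring of four atoms, stands for an 83.9 kcal/mol barrier in electronic energy above the minimum at the reactant end of the path at B3LYP-D3(BJ)/def2-SVP in the gas phase. A second level on the same geometry yields an 87.7 kcal/mol barrier in electronic energy above the minimum at the reactant end of the path at ωB97M-V/def2-TZVP//B3LYP-D3(BJ)/def2-SVP in the gas phase. On the height, the blind forecast of 68.0 kcal/mol for the barrier in electronic energy above the minimum at the reactant end of the path at B3LYP-D3(BJ)/def2-SVP in the gas phase was 15.9 kcal/mol too low. In the calculation the transition state lies at 66% of the stretch of the path in which the bonds change. As to its position, the blind forecast that the transition state would be late holds: judged by how far the bond changes have come, the transition state is late.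

Do the two breaking bonds go in turn? The halfway marks are what has to be known: C8-C3 is half changed at 33% of the stretch of the path in which the bonds change, whereas C9-C2 is half changed at 59% of that stretch. The blind forecast that C8-C3 would change before C9-C2 along the path holds: along the path C9-C2 lags behind C8-C3. For the new bond, C9-C3 is half changed at 70% of the stretch of the path in which the bonds change. Regarding the shape of the path, the blind forecast that the path would run in two stages does not hold: the path has a single stage.

What is left to look at beyond the top? The distance between C9 and C3 is the thing to check, along with what remains of the two old bonds, and the calculation finds that at 76% of the stretch of the path in which the bonds change the electronic energy at B3LYP-D3(BJ)/def2-SVP in the gas phase is 80.8 kcal/mol above the minimum at the reactant end of the path, with C9-C3 at 1.92 Å (bond order 0.58), C8-C3 at 2.43 Å (0.14), C9-C2 at 2.23 Å (0.18).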